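`C/[N:1]=[N+:7](\C)[N-:8]C.[CH2:5]=[CH2:6]>>C[N:1]1[N:7](C)[N:8](C)[CH2:6][CH2:5]1`

`C/[N:1]=[N+:7](\C)[N-:8]c1ccccc1.[CH2:5]=[CH2:6]>>C[N:1]1[N:7](C)[N:8](c2ccccc2)[CH2:6][CH2:5]1`

The pair shown is made of two reactions of a single class: from left to right as drawn, a 1,3-dipolar cycloaddition of an azimine to an alkene each time.

The methyl member and the phenyl member share the alkene, with its carbons C5 and C6, and the azimine chain N1, N7, N8, in which N1 and N7 each carry a methyl group. In each reaction the left-hand side holds two separate molecules, the azimine and the alkene. N1 and N7 are joined by a double bond there, N7 bears a formal positive charge, and N8 bears a formal negative charge. The right-hand side of each reaction holds one neutral molecule, built around a five-membered ring of N1, N7, N8, C6 and C5. That ring has two bonds absent from the left-hand side: N1-C5 forms, and N8-C6 forms. N1-N7 drops to a single bond, and C5-C6 drops to a single bond; no bond drawn on the left-hand side is gone from the right-hand side. The one group that is changed stands on N8: a methyl group in the methyl member, a phenyl group in the phenyl member. On the left-hand side it sits on N8, the negatively charged end of the azimine, an atom whose bonds change. On the right-hand side it sits on the same N8, now a ring atom bonded to N7 and C6.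

A difference of 1.0 kcal/mol or less is too close to call; above that, the lower reaction energy is the more negative or less positive one; reactants and products keep the structures optimised at B3LYP-D3(BJ)/def2-SVP, where their harmonic frequencies are computed as well; the level B3LYP-D3(BJ)/def2-SVP and the gas phase are common to the four reaction energies; right-hand side less left-hand side, taken between the separate, relaxed molecules of the two sides: that is either member's reaction energy; in the free energies the temperature is 298.15 K and each molecule is an ideal gas at 1 atm; a product that is one molecule has less free motion than the two reactants had, and only the free energy counts that loss of entropy. Taken in electronic energy, the reaction energy is -32.4 kcal/mol in the methyl member's case and -48.4 kcal/mol in the phenyl member's; the two differ by 16.0 kcal/mol, with the phenyl member the lower. The methyl member's reaction energy in free energy amounts to -15.9 kcal/mol, the phenyl member's to -31.1 kcal/mol; the phenyl member's reaction energy is the lower of the two, by 15.2 kcal/mol. The difference, the phenyl member's reaction energy less the methyl member's, is what a formal exchange would cost or give: the phenyl member's reaction forwards together with the methyl member's backwards. The methyl member's reaction energy shifts by +16.5 kcal/mol between electronic energy and free energy; the phenyl member's shifts by +17.3 kcal/mol; that takes the difference from -16.0 kcal/mol to -15.2 kcal/mol: a change of 0.8 kcal/mol. Within the class (289 counted pairs from 214 reactions), a reaction energy shifts by 19.2 kcal/mol in the median, a difference by 0.6 kcal/mol (sizes only); eight in ten differences change by 1.0 kcal/mol at most; ranking is possible in electronic energy for 224 pairs: in free energy the ranking comes out the same in 208, opposite in none, too close to call in 16; that count includes this pair. For a pair of the class that was not counted, the difference in electronic energy serves as the estimate in free energy, to within 1.0 kcal/mol eight times out of ten; the ranking is kept in 208 of 224 ranked pairs; single reaction energies are shifted at least twice as much, 19.2 kcal/mol against 0.6 kcal/mol in the median; agreement between the two settings is counted; the accuracy of the harmonic treatment is a separate matter. The rule, applied to this pair, misses by 0.8 kcal/mol, within the 1.0 kcal/mol allowed; the phenyl member stays the lower member, in electronic energy and in free energy.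

How often such an estimate holds was counted on some computed cases of the class; for further cases it may hold less often.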